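I start from the drawing: `O[C:8](=[O:9])[OH:2].[O:1]=[CH:11][OH:5]>>O[C:8]([OH:9])=[O:2].[OH:1][CH:11]=[O:5]`. The forecaster thought the two molecules would simply swap their hydroxyl and carbonyl roles. As drawn, from left to right, this step is a tautomerisation by a 1,3-proton shift over a carboxylic acid. Partner A is `O=C(O)O`, which bears O2, H2, C8 and O9, and partner B is `O=CO`, which bears O1, O5, H5 and C11.

I read the drawing atom by atom. C8 carries three oxygens. C11 carries two oxygens and a hydrogen. H2 sits on O2 and moves over to O1. H5 sits on O5 and moves over to O9. Two bonds form, H2-O1 and O9-H5. Two bonds break, H2-O2 and H5-O5. On partner A, O2-C8 rises to a double bond and C8-O9 drops to a single bond. On partner B, C11-O5 rises to a double bond and O1-C11 drops to a single bond. Each product has the same plain structure as one of the reactants. Only the labels differ.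

Now I follow the forecaster. It pictured the two partners held in one closed ring. It reasoned that each proton would cross a gap between oxygens already close to each other. It assumed the heavy atoms would hardly move. The forecaster reasoned that both protons should move in one event, since a stepwise path would separate charge. It expected a barrier of the sort that pairs of carboxylic acids have, somewhat reduced by the medium and by zero-point and thermal corrections. The forecaster judged that the two ends of the step would lie close in energy. It concluded that the transition state should be central, with both protons roughly midway between their oxygens. The forecaster reasoned that partner A, as the stronger acid, might lead slightly with H2. It guessed that H2-O2 could be a little longer than O9-H5 at the saddle point.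

I commit to that picture and turn to the calculation. The saddle point has a single imaginary frequency of 1240i cm-1. The two bonds that must break start as H2-O2 at 1.01 Å at the reactant end of the path and H5-O5 at 1.01 Å.

I take the bridge that carries H5. The optimised structure has O9-H5 at 1.22 Å at the transition state. The forecast of 1.20 Å for O9-H5 is 0.02 Å shorter than the calculated value and counts as a hit.

Now the bridge that carries H2. Here the saddle point has H2-O2 at 1.23 Å. The forecast of 1.22 Å for H2-O2 is 0.01 Å shorter than the calculated value and counts as a hit.

The two remaining bonds of the bridges stand at H2-O1 at 1.19 Å and H5-O5 at 1.20 Å. The two new bonds settle as H2-O1 at 1.01 Å at the product end of the path and O9-H5 at 1.01 Å.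

Lengths are one view of the saddle point. I want the electrons too. The bond orders are of Wiberg's kind, in the IAO basis and the charges are IAO charges, at B3LYP-D3(BJ)/ma-def2-SVP (with p functions on hydrogen). The two forming bonds show H2-O1 with a bond order of 0.45 at the transition state and O9-H5 with a bond order of 0.41. The two breaking bonds show H2-O2 with a bond order of 0.41 and H5-O5 with a bond order of 0.44. On partner A the carbon-oxygen bonds show O2-C8 with a bond order of 1.37 and C8-O9 with a bond order of 1.36. On partner B they show C11-O5 with a bond order of 1.45 and O1-C11 with a bond order of 1.45.

How far has each bond come? H2-O1 has made 55% of its change in bond order, and O9-H5 has made 50% of its change in bond order. Likewise, H2-O2 has made 52% of its change in bond order, and H5-O5 has made 47% of its change in bond order. On average the four forming and breaking bonds stand at 51% of their change in bond order. On where the saddle point stands along the path, the blind forecast that the transition state would be central holds: the transition state is central.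

What about charge between the partners? Partner A has taken up 0.03 e of charge at the transition state, and partner B has given up 0.03 e of charge at the transition state. For the moving proton H2, I set a charge of 0.36 e on H2 at the reactant end of the path beside a charge of 0.34 e on H2 at the transition state. For the oxygen O2, I set a charge of -0.48 e on O2 at the reactant end of the path beside a charge of -0.50 e on O2 at the transition state.

The orbitals get one line. The gap from the HOMO of partner B to the LUMO of partner A at B3LYP-D3(BJ)/ma-def2-SVP (with p functions on hydrogen), 8.4 eV, is larger than the gap from the HOMO of partner A to the LUMO of partner B at B3LYP-D3(BJ)/ma-def2-SVP (with p functions on hydrogen), 8.0 eV.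

Now the energies. Unless something else is named, an energy here is a free energy (low modes after Grimme, 1 atm) at ωB97X-D/def2-TZVP on geometries from B3LYP-D3(BJ)/ma-def2-SVP (with p functions on hydrogen) in a conductor-like polarizable continuum model of water, and a barrier is counted from the complex of the two partners; the geometries were optimised in that medium too. What does the distortion of each partner cost? The electronic distortion energy of partner A at B3LYP-D3(BJ)/ma-def2-SVP (with p functions on hydrogen) in a conductor-like polarizable continuum model of water, 28.0 kcal/mol, is larger than that of partner B, 21.6 kcal/mol. Against that stands an electronic interaction energy of -56.7 kcal/mol between the two distorted partners at the transition state at B3LYP-D3(BJ)/ma-def2-SVP (with p functions on hydrogen) in a conductor-like polarizable continuum model of water. Between the two ends of the path the calculation has a 0.5 kcal/mol reaction energy in free energy (low modes after Grimme, 1 atm) between the minima at the two ends of the path at ωB97X-D/def2-TZVP//B3LYP-D3(BJ)/ma-def2-SVP (with p functions on hydrogen) in a conductor-like polarizable continuum model of water.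

One question remains, and it is the height of the barrier. On the geometries optimised at B3LYP-D3(BJ)/ma-def2-SVP (with p functions on hydrogen), the saddle point's and those of the minima on both sides, the barrier in free energy (low modes after Grimme, 1 atm) above the complex of the two partners in a conductor-like polarizable continuum model of water comes to 1.3 kcal/mol at B3LYP-D3(BJ)/ma-def2-SVP (with p functions on hydrogen), 1.2 kcal/mol at B3LYP-D3(BJ)/def2-TZVP, 0.0 kcal/mol at PBE0-D3(BJ)/def2-TZVP, 2.1 kcal/mol at ωB97M-V/def2-TZVP and 2.3 kcal/mol at ωB97X-D/def2-TZVP. The blind forecast of 7.0 kcal/mol for the barrier in free energy (low modes after Grimme, 1 atm) above the complex of the two partners at ωB97X-D/def2-TZVP//B3LYP-D3(BJ)/ma-def2-SVP (with p functions on hydrogen) in a conductor-like polarizable continuum model of water lies 4.7 kcal/mol over the calculated value.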